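Take the step as drawn, and start with the groups at its reacting atoms: `c1ccc([CH:9]=[N+:1]=[N-:2])cc1.C[C:3]1=[CH:4]C(=O)OC1=O>>C[C@@:3]12C(=O)OC(=O)[C@@H:4]1[C@H:9](c1ccccc1)[N:1]=[N:2]2`. As drawn, from left to right, this step is a 1,3-dipolar cycloaddition of a diazo compound to an alkene. What are the two molecules on the left? One is phenyldiazomethane, a chain of C9, N1 and N2, with N2 at its end. C9 carries a phenyl group and one hydrogen, N1 bears a formal plus charge, and N2 bears a formal minus charge. The other is methylmaleic anhydride, a cyclic anhydride with a ring of five atoms, among them two carbonyl carbons and one oxygen. Its carbon-carbon double bond joins C3 and C4. What sits at those two carbons? C3 carries the methyl group, C4 carries one hydrogen, and each has one of the carbonyl groups next to it.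

And on the right? There is one molecule, with two rings that share two carbons. Two bonds form. C9-C4 forms between the phenyl-bearing carbon and the hydrogen-bearing ring carbon. N2-C3 forms between the end nitrogen of the chain and the methyl-bearing ring carbon. Which drawn bonds lose a bond's worth of order? C9-N1 drops to a single bond, and C4-C3 drops to a single bond. What ring do you get? C3, C4, C9, N1 and N2 make up a new ring of five atoms. N1 and N2 carry no formal charge on the right, and the product is drawn with a defined configuration at C3, C4 and C9. In this class two molecules become one; for both reaction energies the reactant side's energy is taken off the product side's: a difference between the separate, relaxed molecules of the two sides; everything here is at B3LYP-D3(BJ)/def2-SVP in the gas phase, the geometries and harmonic frequencies too. The correction of this step is +4.0 kcal/mol: its reaction energy is -23.0 kcal/mol in electronic energy and -19.0 kcal/mol with zero-point energy. Zero-point energy is what vibrations hold even at absolute zero; two molecules end as one, so free motion has turned into further vibrations, and the product side holds more zero-point energy. Taking every class together, over 22,029 computed steps in which two molecules become one, none larger than 28 non-hydrogen atoms, the median correction is +4.5 kcal/mol, four in five from +3.4 kcal/mol to +5.6 kcal/mol; where no class is known, add 4.5 kcal/mol to the electronic reaction energy and keep a margin of 1.1 kcal/mol. That margin comes from the classes counted, most of them cycloadditions, and holds less often outside them. Narrowed to this class (719 counted steps) the median correction is +4.9 kcal/mol and four in five fall between +4.1 kcal/mol and +5.6 kcal/mol; the step told here stands under that range. The class's rule gives a further step's reaction energy with zero-point energy as its electronic reaction energy plus 4.9 kcal/mol, give or take 0.8 kcal/mol, as far as that range reaches from the median; it is the correction's spread that the margin measures: how accurate the reaction energy is at this level is another matter. For this step the count of molecules alone leads to -18.5 kcal/mol, the calculation to -19.0 kcal/mol: a gap of 0.5 kcal/mol, inside the count's margin of 1.1 kcal/mol. Worked with the class's median, -23.0 kcal/mol plus 4.9 kcal/mol comes to -18.1 kcal/mol, 0.9 kcal/mol from the computed -19.0 kcal/mol, outside the class's margin of 0.8 kcal/mol; on this step the rule by the count of molecules is the closer of the two. B3LYP-D3(BJ)/def2-SVP puts this step's electronic reaction energy too high: on the same geometries ωB97M-V/def2-TZVP gives -30.1 kcal/mol.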